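`C/[N+:4]([CH2-:8])=[CH:7]\c1ccccc1.[CH:2]#[CH:1]`

Two bonds have to be made in this step, C7-C2 and C8-C1, and the drawing marks none as broken outright: `C/[N+:4]([CH2-:8])=[CH:7]\c1ccccc1.[CH:2]#[CH:1]>>C[N:4]1[CH2:8][CH:1]=[CH:2][C@@H:7]1c1ccccc1`.

The left side holds two partners. In `C/[N+:4]([CH2-:8])=[CH:7]\c1ccccc1`, N4 carries a methyl group and the positive charge, C8 is a methylene end with the negative charge, and C7 bears the phenyl ring and is joined to N4 by a double bond. N4 is bonded to both C7 and C8, so a chain of three atoms, C7, N4 and C8, faces the two atoms of the other partner. In `[CH:2]#[CH:1]`, C1 and C2 are joined by a triple bond, and each holds one hydrogen.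

On the right, in `C[N:4]1[CH2:8][CH:1]=[CH:2][C@@H:7]1c1ccccc1`, the atoms N4, C8, C1, C2 and C7 make a ring of five. The methyl group is still on N4 and the phenyl ring is still on C7. C7-N4 drops to a single bond. C1 and C2 stay bonded to each other, now drawn with a double bond in the ring. The drawn charges on N4 and C8 are gone, and no hydrogen changes its atom.

The step drawn here, read from left to right, is a 1,3-dipolar cycloaddition of an azomethine ylide to an alkyne.

Numbers enter from here on. The level is B3LYP-D3(BJ)/def2-SVP in the gas phase, the energies are given in electronic energy and a barrier is counted from the complex of the two partners, unless something else is named. Bond orders are Wiberg bond orders in the IAO basis. The atoms to watch are the pair C7 and C2 and the pair C8 and C1: at 2% of the stretch of the path in which the bonds change, the electronic energy at B3LYP-D3(BJ)/def2-SVP in the gas phase is 1.4 kcal/mol above the complex of the two partners, with C7-C2 at 2.72 Å (bond order 0.08), C8-C1 at 2.76 Å (0.08).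

At the transition state the reacting atoms form a ring of five atoms. How high does it stand above the complex? The calculation finds a 3.0 kcal/mol barrier above the complex of the two partners, in electronic energy at B3LYP-D3(BJ)/def2-SVP in the gas phase, and beside it stands a 3.4 kcal/mol barrier above the complex of the two partners, in electronic energy at ωB97M-V/def2-TZVP//B3LYP-D3(BJ)/def2-SVP in the gas phase.

Where does the transition state lie on the stretch in which C7-C2 and C8-C1 form? 24% of the stretch of the path in which the bonds change lies before the transition state.

How far have these two bonds come in bond order at that point? The two forming bonds have made 18% of their change in bond order at the transition state, on average: by that measure (under 40% early, over 60% late) it is early; where it lies on the way, in per cent of the stretch, is another measure. Along the path the bonds change in one stage.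

Now the pairs C7 with C2 and C8 with C1 again, on the other side of the transition state: at 49% of the stretch of the path in which the bonds change, the electronic energy at B3LYP-D3(BJ)/def2-SVP in the gas phase is 5.3 kcal/mol below the complex of the two partners, with C7-C2 at 2.21 Å (bond order 0.50), C8-C1 at 2.16 Å (0.56).

At 49% of that stretch the path is not yet at its end: the energy there lies 72.5 kcal/mol above the minimum at the product end of the path. The calculation gives a -77.8 kcal/mol reaction energy between the minima at the two ends of the path, in electronic energy at B3LYP-D3(BJ)/def2-SVP in the gas phase.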